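The starting ether `Cc1ccc(/[CH:8]=[CH:4]\[O:7][CH2:9][CH:6]=[CH2:5])cc1` is an allyl vinyl ether. O7 joins the vinyl carbon C4 to the allylic methylene carbon C9. C4 is doubly bonded to C8, and C8 carries a para-tolyl ring. On the allyl side C9 is bonded to C6, and C6 is doubly bonded to the terminal methylene carbon C5. The double bond between C8 and C4 is drawn with the aryl group and the oxygen on the same side.

The six atoms C8, C4, O7, C9, C6 and C5 make up the reacting chain. C8-C5 forms and O7-C9 breaks. In the drawn product C4-O7 rises to a double bond, that of an aldehyde, and C9-C6 rises to a double bond, that of a new terminal alkene. C8-C4 drops to a single bond, and C6-C5 drops to a single bond. C8 ends with four different neighbours and is a stereocentre. The whole change is `Cc1ccc(/[CH:8]=[CH:4]\[O:7][CH2:9][CH:6]=[CH2:5])cc1>>Cc1ccc([C@H:8]([CH2:5][CH:6]=[CH2:9])[CH:4]=[O:7])cc1`.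

Both paths change the same bonds, and in both the reacting atoms close a ring of six atoms at the transition state. The paths go by the shape of that ring, chair and boat. As drawn, the chair path ends at `[CH2:9]=[CH:6][CH2:5][C@H:8]([CH:4]=[O:7])c1ccc(C)cc1` and the boat path at `[CH2:9]=[CH:6][CH2:5][C@@H:8]([CH:4]=[O:7])c1ccc(C)cc1`, two aldehydes that are mirror images; the ether is achiral, so each path gives both.

From the structures alone, the forecaster reasoned that a six-atom array of this kind should sit best as a chair, with the two partial bonds staggered. It reasoned that a boat would eclipse the two ends of the chain and would give poorer overlap between them. The aryl group on C8 was expected to come closer to the allyl part in the boat. The forecaster thought that a single ether oxygen would not invert the ordinary ordering. Conjugation of the aryl ring with C8 was expected to be open to both shapes alike. The forecaster expected that the chair path would have the lower barrier, and it expected a gap of the size common to simple acyclic ethers of this type, enlarged somewhat by the aryl group.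

For the energies, the level is ωB97M-V/def2-TZVP//B3LYP-D3(BJ)/def2-SVP in the gas phase and the energies are given in electronic energy, unless something else is named; a barrier is counted from the reactant at its lowest located minimum. On the question of which barrier stands below the other, the blind forecast that the chair path would have the lower barrier holds: the barrier in electronic energy above the reactant at its lowest located minimum at ωB97M-V/def2-TZVP//B3LYP-D3(BJ)/def2-SVP in the gas phase on the boat path, 35.3 kcal/mol, is higher than that on the chair path, 31.0 kcal/mol. As to the size of the gap, the blind forecast of 5.0 kcal/mol for the gap by which the chair path would lie below the other, both barriers taken in electronic energy above the reactant at its lowest located minimum at ωB97M-V/def2-TZVP//B3LYP-D3(BJ)/def2-SVP in the gas phase, came out 0.7 kcal/mol too large, which counts as a hit.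

Each saddle point can now be taken in turn. The optimised chair structure has 2.48 Å for C8-C5 and 2.01 Å for O7-C9 at the chair transition state. For what comes next, by bond order is meant the Wiberg bond order in the IAO basis, at B3LYP-D3(BJ)/def2-SVP. In the chair, O7-C9 is further along than C8-C5 at the chair transition state, and on average the two forming and breaking bonds stand at 43% of their change in bond order at the chair transition state. The boat structure shows 2.57 Å for C8-C5 and 2.11 Å for O7-C9 at the boat transition state. There too, at the boat transition state, O7-C9 is further along than C8-C5, and on average the two forming and breaking bonds stand at 46% of their change in bond order at the boat transition state. In position along the path, the transition state is central in both paths.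

From the common zero, the barrier in electronic energy above the reactant at its lowest located minimum at ωB97M-V/def2-TZVP//B3LYP-D3(BJ)/def2-SVP in the gas phase of the boat path lies 4.3 kcal/mol above that of the chair path. By these computed barriers, the chair path is favoured over the boat path, of the paths computed.

What sets the two saddle points apart is asked one quantity at a time. For the forming bond, C8-C5 at the chair transition state, 2.48 Å, is shorter than that bond at the boat transition state, 2.57 Å. For the evenness of the bond changes, the synchronicity at the chair transition state, 0.60, is larger than that at the boat transition state, 0.54. For the overall progress, the mean share of their change in bond order that the two forming and breaking bonds have made at the chair transition state, 43%, and that at the boat transition state, 46%, are about the same. On the product side, the reaction energy in electronic energy between the separate, relaxed molecules of the two sides at ωB97M-V/def2-TZVP//B3LYP-D3(BJ)/def2-SVP in the gas phase on the chair path, -16.9 kcal/mol, and that on the boat path, -17.1 kcal/mol, are about the same. The small gap between the two enantiomers can only come from the conformers computed. And the length of the breaking bond at the transition state? In this pair the lower barrier in electronic energy above the reactant at its lowest located minimum at ωB97M-V/def2-TZVP//B3LYP-D3(BJ)/def2-SVP in the gas phase goes with the shorter O7-C9 distance at the transition state.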